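The starting molecule is an enamine that is also an enol: `OC/[C:9](O)=[CH:2]/[NH2:1]>>OC[CH:9](O)[C-:2]=[NH2+:1]`. As drawn, the amino nitrogen N1 is bonded to the alkene carbon C2, which carries the hydrogen H2. C2 is double-bonded to C9, and C9 bears a hydroxyl group and a hydroxymethyl group. On the product side the former H2 stands on C9, which now has four single bonds, while C2 keeps only two neighbours, N1 and C9. The step is thus the passage of one hydrogen between two adjacent carbon atoms. The bond C2-H2 breaks and the bond C9-H2 forms. The bond C9-C2 drops to a single bond, and N1-C2 rises to a double bond. The drawing places a formal negative charge on C2 and a formal positive charge on N1. At the transition state H2, C2 and C9 make up a three-membered ring, and N1-C2 lies outside that ring.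

Formal charges are a bookkeeping of the drawing. What do the four named atoms bear in the calculation at the two ends of the path and at the saddle point between them?

In e, and in the order reactant end of the path, transition state, product end, the named atoms bear these IAO charges, at B3LYP-D3(BJ)/def2-SVP: N1 -0.49, -0.44, -0.32; C2 -0.09, -0.25, -0.19; H2 0.13, 0.15, 0.12; C9 0.10, 0.14, 0.06.

Which atom changes its charge by the greatest amount on the way up? In the computed charges, among the named atoms C2 has become more negative by 0.16 e on the way to the transition state, more than any other. C2 is the carbon that H2 leaves, the atom between the amino nitrogen and the oxygen-bearing carbon, and the one drawn as a carbanion in the product. How polar is the saddle point as a whole? Here taken together, the named atoms bear more charge, whatever its sign, at the transition state than at either end of the path. As for the timing along the path, about half of the shift in charge on the named atoms is done by the transition state.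

The bonds come next. Two of them involve H2, one on each carbon of the ring, and two belong to the chain of N1, C2 and C9. How far has each come when H2 stands between its two carbon atoms?

In the order reactant end of the path, transition state, product end, the bonds that change have these Wiberg orders (IAO basis, at B3LYP-D3(BJ)/def2-SVP): C9-H2 0.00, 0.42, 0.90; C2-H2 0.94, 0.45, 0.01; N1-C2 1.14, 1.33, 1.69; C9-C2 1.70, 1.34, 1.04.

For the two bonds to H2, the bonds that form or break have come about equally far at the transition state: between 46% and 53% of their change in bond order.

What remains is the height of the saddle point. How much energy does it take to carry the hydrogen across? For this step the calculation gives a 53.7 kcal/mol barrier in electronic energy above the minimum at the reactant end of the path at ωB97M-V/def2-TZVP//B3LYP-D3(BJ)/def2-SVP in the gas phase.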